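The forecaster thought at once of a cycloaddition in which both new bonds would close in a single event. I retell its reasoning before I touch any number.

I begin with what is drawn. Partner A is `CC[C:1](C)=[N+:7]=[N-:9]`, which bears C1, N7 and N9, and partner B is `[CH2:2]=[CH:8]CC#N`, which bears C2 and C8. The whole step reads `CC[C:1](C)=[N+:7]=[N-:9].N#CC[CH:8]=[CH2:2]>>CC[C@@:1]1(C)[N:7]=[N:9][CH2:2][C@H:8]1CC#N`. C1 carries an ethyl and a methyl group. C8 carries a cyanomethyl group, and C2 is a bare methylene end. C1-C8 forms and N9-C2 forms. The product `CC[C@@]1(C)N=NC[C@H]1CC#N` is a five-membered ring with a nitrogen-nitrogen double bond.

The forecaster reasoned that the two alkyl groups on C1 would make the carbon end of the diazo unit the nucleophilic terminus. It thought that the cyano group, set apart by a methylene, would pull only weakly on the alkene. The forecaster concluded that the electronic match would be weak. It expected the carbon-carbon bond to run ahead of the carbon-nitrogen bond, so that C1-C8 would be the shorter of the two at the saddle point. The forecaster argued that the groups on C1 would meet the group on C8, and that this meeting should push the barrier up. It also expected this meeting to keep C1-C8 from tightening much at the saddle point. The forecaster assumed that some of the cost of bringing two molecules together would already be paid in the reference complex. It pictured both forming bonds as still long against their final lengths, and it guessed a central transition state.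

Now I walk through the calculation, geometry before energy. I commit to the carbon-carbon contact to begin with. The optimised saddle point has C1-C8 measuring 2.29 Å at the transition state. The forecast of 2.30 Å for C1-C8 came out 0.01 Å too long, which counts as a hit. For scale, the closed ring shows C1-C8 measuring 1.56 Å at the product end of the path.

Next the nitrogen end. Here I find N9-C2 measuring 2.22 Å at the transition state. On this second distance, the forecast of 2.45 Å for N9-C2 came out 0.23 Å too long. The guess that C1-C8 would be the shorter of the two at the saddle point does not hold: N9-C2 is the shorter. In the ring the same contact appears as N9-C2 measuring 1.48 Å at the product end of the path.

How do the two bonds share the motion over the saddle? The structure has a single imaginary frequency of 418i cm-1. Within that mode, C1-C8 makes up 54% of the stretching of the two forming bonds in the imaginary mode.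

How far have the bonds come? I need a definition: by bond order is meant the Wiberg bond order in the IAO basis, at B3LYP-D3(BJ)/def2-SVP. With it, the bond order of C1-C8 at the transition state, 0.34, and that of N9-C2, 0.33, are about the same. The old pi bonds are still there to see, with C1-N7 with a bond order of 1.25 at the transition state and C8-C2 with a bond order of 1.58. As a measure of progress, the two forming bonds have made 34% of their change in bond order on average. That brings me to where the saddle point lies on the path: the blind forecast that the transition state would be central does not hold: the transition state is early.

What does it cost to reach this geometry? I fix the convention: unless something else is named, an energy here is a free energy (harmonic, 1 M) at ωB97M-V/def2-TZVP on geometries from B3LYP-D3(BJ)/def2-SVP in the gas phase, and a barrier is counted from the complex of the two partners. I split the cost between the two molecules, and the electronic distortion energy of partner B at B3LYP-D3(BJ)/def2-SVP in the gas phase, 10.3 kcal/mol, is smaller than that of partner A, 18.1 kcal/mol. Against that stands an electronic interaction energy of -20.0 kcal/mol between the two distorted partners at the transition state at B3LYP-D3(BJ)/def2-SVP in the gas phase.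

What lies at the other end? The ring closure comes with a reaction energy in free energy (harmonic, 1 M) between the minima at the two ends of the path at ωB97M-V/def2-TZVP//B3LYP-D3(BJ)/def2-SVP in the gas phase that comes to -28.0 kcal/mol.

The height of the climb is what remains. The computed result is a barrier in free energy (harmonic, 1 M) above the complex of the two partners at ωB97M-V/def2-TZVP//B3LYP-D3(BJ)/def2-SVP in the gas phase that comes to 21.2 kcal/mol. The blind forecast of 26.0 kcal/mol for the barrier in free energy (harmonic, 1 M) above the complex of the two partners at ωB97M-V/def2-TZVP//B3LYP-D3(BJ)/def2-SVP in the gas phase came out 4.8 kcal/mol too high.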